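Notes to self on the shift in `CO[CH2:1][O:6][N:7](C)N(C)C>>CO[CH2:1][N+:7](C)(N(C)C)[O-:6]`. What the forecaster could see: the two drawn structures, the two bonds that change, the method and the medium. What it lacked: every number of the calculation, energies and geometry alike.

What the drawing says. In `CO[CH2:1][O:6][N:7](C)N(C)C` the methylene carbon C1 sits between the methoxy oxygen and O6. O6 is bonded to N7, and N7 carries a methyl group and the dimethylamino nitrogen. In `CO[CH2:1][N+:7](C)(N(C)C)[O-:6]` the same carbon is attached to N7, which now has four substituents and a formal positive charge, while O6 keeps only its link to N7 and bears the formal negative charge. So C1-N7 forms and C1-O6 breaks, and the carbon moves across the bond that joins O6 and N7, which stays in place on both sides.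

The forecast, in short. The forecaster reasoned that the neutral starting material would lie below the charge-separated product. The forecaster argued that a carbon-oxygen single bond would be stronger than a carbon-nitrogen one. From this the forecaster concluded that the saddle point should be late. The methoxy group was expected to support positive charge on the migrating carbon during the shift. The dimethylamino group was thought to help N7 attack through its lone pair. For the barrier the forecaster pictured two costs, and it reasoned that both would have to be paid. One cost would be that of squeezing a carbon over the short link between O6 and N7. The other would be the energy needed to make the charge-separated product. On geometry the forecaster reasoned that a bridging carbon could not stand far from either end of that link. It guessed the forming contact to be somewhat the shorter of the two.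

Now the calculation, geometry to begin with. The starting structure has C1-O6 measuring 1.40 Å at the reactant end of the path. At the optimised saddle point I find C1-N7 measuring 1.91 Å at the transition state. The forecast of 1.95 Å for C1-N7 came out 0.04 Å too long, which counts as a hit. The other contact of the migrating carbon comes out as C1-O6 measuring 1.94 Å. For this distance, the forecast of 2.05 Å for C1-O6 came out 0.11 Å too long, which counts as a hit. The vibrational analysis of the saddle point shows a single imaginary frequency of 680i cm-1.

Next question: how far each bond has come. A convention to keep in mind: bond orders are Wiberg bond orders in the IAO basis and charges are IAO charges, at B3LYP-D3(BJ)/def2-SVP. The saddle point shows a bond order of 0.40 for C1-N7 at the transition state and a bond order of 0.35 for C1-O6. As progress, C1-N7 has made 47% of its change in bond order, and C1-O6 has made 70% of its change in bond order. On average the two forming and breaking bonds stand at 58% of their change in bond order. About the place of the saddle point on the path, the blind forecast that the transition state would be late does not hold: the saddle point is central.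

Energies come at the end of these notes. Convention: barriers are counted from the minimum at the reactant end of the path; unless something else is named they are given in electronic energy, in the gas phase, at ωB97M-V/def2-TZVP//B3LYP-D3(BJ)/def2-SVP. Between the two ends the computed path has a reaction energy in electronic energy between the minima at the two ends of the path at ωB97M-V/def2-TZVP//B3LYP-D3(BJ)/def2-SVP in the gas phase that comes to 19.1 kcal/mol. The climb to the saddle point is a barrier of 66.5 kcal/mol in electronic energy above the minimum at the reactant end of the path at ωB97M-V/def2-TZVP//B3LYP-D3(BJ)/def2-SVP in the gas phase. The blind forecast of 48.0 kcal/mol for the barrier in electronic energy above the minimum at the reactant end of the path at ωB97M-V/def2-TZVP//B3LYP-D3(BJ)/def2-SVP in the gas phase came out 18.5 kcal/mol too low.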